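`Fc1cc(F)cc([C:3]2=[CH:7][CH2:5][CH:8]=[CH:1][CH2:9]2)c1`

The step as drawn, with a difluorophenyl group on C3, the ring neighbour of the reacting carbon C9: `Fc1cc(F)cc([C:3]2=[CH:7][CH2:5][CH:8]=[CH:1][CH2:9]2)c1>>Fc1cc(F)cc(-[c:3]2[cH:7][cH:5][cH:8][cH:1][cH:9]2)c1.[H][H]`. As drawn, from left to right, this step is a loss of dihydrogen from a cyclohexa-1,4-diene to an arene. The reactant is a six-membered carbon ring carrying that aryl group, whose two fluorines both stand meta to the bond to C3. C7-C3 and C1-C8 are the double bonds as drawn. The reacting atoms are the two methylene carbons C5 and C9, opposite each other across the ring. C5 stands between C7 and C8, each of which carries one hydrogen and no other group. C9 stands between C1, which carries one hydrogen, and the aryl-bearing C3. Two bonds break, H5-C5 and C9-H9, and one forms, H5-H9, which gives dihydrogen. The other product is a biaryl, with the former diene ring now an arene. The four ring bonds at C5 and C9, namely C5-C7, C5-C8, C3-C9 and C9-C1, are single as drawn in the reactant and gain double-bond character. C7-C3 and C1-C8 become ring bonds of the arene. The geometries are those optimised in the gas phase, and a solvent model enters by single-point energies on them; one level serves throughout, B3LYP-D3(BJ)/def2-SVP, and the energies are electronic; every barrier is taken from the reactant at its lowest located minimum. The barrier of this step is 46.3 kcal/mol in the gas phase, 46.2 kcal/mol in a conductor-like polarizable continuum model of toluene: a change of -0.1 kcal/mol. Across the 117 steps counted in this class, eight of ten shifts lie from -0.3 kcal/mol to -0.1 kcal/mol, around a median of -0.2 kcal/mol; this step belongs to those counted and lies at the upper edge of that span. With a further step of the class in view, the barrier in the conductor-like model of toluene is estimated as the one in the gas phase less 0.2 kcal/mol, plus or minus 0.1 kcal/mol, the farthest that the span runs from its median; that margin is on the change of medium alone. For the step at hand, 46.3 kcal/mol less 0.2 kcal/mol gives 46.1 kcal/mol, and the calculation in the conductor-like model of toluene has 46.2 kcal/mol, and that leaves 0.1 kcal/mol, inside the margin; with nothing taken off the gap would be the same, 0.1 kcal/mol.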